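`C[BH-:8](C)[N+:5](C)=[C:6]1CCC1`

Boron B8 carries two methyl groups and the hydrogen H8, nitrogen N5 carries one methyl group, and C6 is one of the four carbons of a ring: `C[BH-:8](C)[N+:5](C)=[C:6]1CCC1>>C[B:8](C)[N:5](C)[CH:6]1CCC1`. The step drawn here, read from left to right, is a hydride shift from boron to carbon in the Lewis adduct of a borane and an imine. The step starts from the Lewis adduct of the borane and the imine, and the B-N bond stays; the saddle point and the path are computed here for that adduct alone, in the gas phase. In the adduct, B8 is drawn with a formal negative charge and N5 with a formal positive charge. N5 is joined to B8 by a single bond and to C6 by a double bond, and C6 otherwise bears two ring carbons. B8 and C6 are both bonded to N5. The B8-H8 bond breaks and the new bond H8-C6 forms. C6-N5 drops to a single bond in the same step. The product is neutral as drawn: C6 now bears the former H8, and B8, now with three bonds, bears two methyl groups and N5. Harmonic frequencies, geometries and energies all come from B3LYP-D3(BJ)/def2-SVP, gas phase; both barriers are heights above the reactant at its lowest located minimum; throughout this class one molecule passes through the saddle point. To the electronic barrier is added the change in zero-point energy, the energy that a molecule's vibrations keep even at absolute zero. In electronic energy the barrier is 28.4 kcal/mol, with zero-point energy 27.4 kcal/mol: this step's correction comes to -1.0 kcal/mol. The corrections of 108 counted steps of the class have a median of -1.4 kcal/mol; four fifths lie from -1.7 kcal/mol to -0.9 kcal/mol; the step told here lies inside that range. Expect a further step's barrier with zero-point energy to be its electronic barrier less 1.4 kcal/mol, with a margin of 0.5 kcal/mol, as in at least four of five counted steps of the class. What the median correction gives here, 27.0 kcal/mol, misses the computed 27.4 kcal/mol by 0.4 kcal/mol: inside the margin.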